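Drawn out, both reactants are a five-membered carbon ring with two ring double bonds, `CO[C:4]1=[CH:2][CH:6]=[CH:3][C@@H:7]1[SiH3:5]` and `COC(=O)O[C:4]1=[CH:2][CH:6]=[CH:3][C@H:7]1[SiH3:5]`. The silyl group sits on C7, the one saturated ring carbon, and its neighbour C4 carries an oxygen group. In one member that group is methoxy, in the other methoxycarbonyloxy, and nothing else differs. The reaction moves the silicon from C7 to C4: Si5-C7 breaks and Si5-C4 forms. C7-C3 and C2-C6 rise to double bonds while C4-C2 and C6-C3 drop to single bonds. The changed group stands on an atom that takes on a new bond, with its oxygen attached directly to C4.

From the structures alone, one would ask how strongly each oxygen feeds the ring at C4. The forecaster pictured a partial positive charge on silicon at the transition state and a somewhat anion-like ring. The forecaster reasoned that the methoxy oxygen would steady the reactant and would also feed density into a carbon already becoming electron rich. The forecaster thought that in the methoxycarbonyloxy group the carbonyl would tie up the oxygen lone pair, and that the group would act as a much weaker donor. The forecaster concluded that the methoxycarbonyloxy member would have the lower barrier, and it guessed the size of the gap.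

Barriers are counted from the reactant at its lowest located minimum; unless something else is named they are given in electronic energy, in the gas phase, at ωB97M-V/def2-TZVP//B3LYP-D3(BJ)/def2-SVP. The blind forecast that the methoxycarbonyloxy member would have the lower barrier holds: the barrier in electronic energy above the reactant at its lowest located minimum at ωB97M-V/def2-TZVP//B3LYP-D3(BJ)/def2-SVP in the gas phase for the methoxy member, 19.3 kcal/mol, is higher than that for the methoxycarbonyloxy member, 14.6 kcal/mol. On the size of the gap, the blind forecast of 1.5 kcal/mol for the gap by which the methoxycarbonyloxy member would lie below the other, both barriers taken in electronic energy above the reactant at its lowest located minimum at ωB97M-V/def2-TZVP//B3LYP-D3(BJ)/def2-SVP in the gas phase, came out 3.2 kcal/mol too small. Across the pair, the barrier in electronic energy above the reactant at its lowest located minimum at ωB97M-V/def2-TZVP//B3LYP-D3(BJ)/def2-SVP in the gas phase of the methoxycarbonyloxy member lies 4.7 kcal/mol below that of the methoxy member.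

Now to the two transition states. By bond order is meant the Wiberg bond order in the IAO basis, by charge the IAO charge, at B3LYP-D3(BJ)/def2-SVP. The group stands on C4. The next bond to ask about is Si5-C4. The share of its change in bond order that Si5-C4 has made at the transition state of the methoxycarbonyloxy member, 53%, is smaller than that at the transition state of the methoxy member, 59%. Si5-C7 is the other bond at silicon. The two members are about the same in the share of its change in bond order that Si5-C7 has made, the charge on Si5, the charge on C7 and the charge on C4, all at the transition state. For the two bonds at silicon, at the transition state of the methoxycarbonyloxy member, Si5-C7 and Si5-C4 are about equally far along.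

Each step ends with the silyl group and the oxygen group both on C4, and with C7 now in a ring double bond. Between the two sides of the step, the reaction energy in electronic energy between the separate, relaxed molecules of the two sides at ωB97M-V/def2-TZVP//B3LYP-D3(BJ)/def2-SVP in the gas phase for the methoxycarbonyloxy member, 6.7 kcal/mol, is lower than that for the methoxy member, 14.1 kcal/mol. For a second look at the two barriers, the barrier in electronic energy above the reactant at its lowest located minimum at B3LYP-D3(BJ)/def2-SVP in the gas phase for the methoxy member, 20.9 kcal/mol, is higher than that for the methoxycarbonyloxy member, 16.5 kcal/mol.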